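Reading `C[S@:5](=[O:4])[CH2:3][CH2:2]c1cccc(Cl)c1>>C[S:5][OH:4].Clc1cccc([CH:2]=[CH2:3])c1` from the left: S5 carries a methyl group, O4 and C3, and the neighbouring carbon C2 carries H2, one further hydrogen and a benzene ring with chlorine meta to the chain.

The step drawn here, read from left to right, is a sulfoxide syn elimination.

Notes on the two sides. The left side is one molecule, `C[S@:5](=[O:4])[CH2:3][CH2:2]c1cccc(Cl)c1`, a sulfoxide drawn with a defined configuration at S5. Tracing the connections, H2, C2, C3, S5 and O4 form an unbroken chain in it, with H2 and O4 at its two ends, and O4 carries no hydrogen there. The right side has two molecules. One is methanesulfenic acid, `C[S:5][OH:4]`: the methyl group on S5, S5 singly bonded to O4, and O4 bearing the former H2. The other is the styrene `Clc1cccc([CH:2]=[CH2:3])c1`, whose vinyl group is C2 and C3, with C3 as the methylene end.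

Bond bookkeeping: H2-O4 is the one new bond on the product side. Two bonds are gone, H2-C2 and C3-S5. H2 passes from C2 to O4, and the sulfur fragment parts from the carbon chain at C3. C2-C3 rises to a double bond.

Reaction energies are differences between the separate, relaxed molecules of the two sides; all energies are electronic energies in the gas phase; the geometries come from B3LYP-D3(BJ)/def2-SVP and stay the same at both levels.

The reaction energy of this step is 11.0 kcal/mol at B3LYP-D3(BJ)/def2-SVP, 16.5 kcal/mol at B3LYP-D3(BJ)/def2-TZVP, a shift of +5.5 kcal/mol.

Over 87 counted steps of this class, shifts run from +2.9 kcal/mol to +6.2 kcal/mol in eight cases of ten, with a median of +5.3 kcal/mol; this step, one of those counted, lies inside that span.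

As to a further step of the class, the estimate of the reaction energy at B3LYP-D3(BJ)/def2-TZVP is the value at B3LYP-D3(BJ)/def2-SVP plus 5.3 kcal/mol, with a margin of 2.4 kcal/mol (how far that span reaches from its median); such a margin covers the move from one level to the other and says nothing of the error left at the second.

For this step the rule yields 11.0 kcal/mol plus 5.3 kcal/mol, that is 16.3 kcal/mol; the calculation at B3LYP-D3(BJ)/def2-TZVP has 16.5 kcal/mol; the two values lie 0.2 kcal/mol apart, inside the margin.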